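Look first at what sits on the reacting atoms in `CC(C)C[C:5](=[CH2:7])[N-:3][N+:2]#[C:4]C>>CC(C)C[C:5]1=[N:3][N:2]=[C:4](C)[CH2:7]1`. C4 carries a methyl group and is triply bonded to N2, which bears the positive charge, while N3 next door bears the negative charge. C5 carries the isobutyl group, and C7 is the methylene end of the carbon-carbon double bond. What has to happen? C4-C7 forms. C5-C7 drops to a single bond, N2-C4 drops to a double bond, and N3-C5 rises to a double bond. The product on the right has a five-membered ring.

The step drawn here, read from left to right, is a 1,5-electrocyclisation of an N-vinyl nitrile imine.

How high is the climb to the saddle point? And is that one number, or several? Let us take the questions in turn, and you will see how many correct answers one saddle point can have.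

What follows is electronic energy at ωB97M-V/def2-TZVP on geometries from B3LYP-D3(BJ)/def2-SVP in the gas phase wherever nothing else is named, with each barrier counted from the reactant at its lowest located minimum. For this step, the calculation gives a 14.5 kcal/mol barrier in electronic energy above the reactant at its lowest located minimum at ωB97M-V/def2-TZVP//B3LYP-D3(BJ)/def2-SVP in the gas phase.

Now walk through the kinds of energy. What happens when you include the zero point? You arrive at a 13.7 kcal/mol barrier in electronic energy with zero-point energy above the reactant at its lowest located minimum at ωB97M-V/def2-TZVP//B3LYP-D3(BJ)/def2-SVP in the gas phase. And enthalpy? Here you find a 13.1 kcal/mol barrier in enthalpy above the reactant at its lowest located minimum at ωB97M-V/def2-TZVP//B3LYP-D3(BJ)/def2-SVP in the gas phase. You can also state that as a shift: going from electronic energy to enthalpy at B3LYP-D3(BJ)/def2-SVP in the gas phase lowers the barrier, counted from the reactant at its lowest located minimum, by 1.4 kcal/mol.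

The free energy of activation is the difference in Gibbs free energy between the saddle point and the reactant, the quantity that enters a rate expression. With harmonic modes, the step has a 14.4 kcal/mol barrier in free energy (harmonic, 1 atm) above the reactant at its lowest located minimum at ωB97M-V/def2-TZVP//B3LYP-D3(BJ)/def2-SVP in the gas phase. Treat the low modes differently and you read a 14.4 kcal/mol barrier in free energy (low modes after Grimme, 1 atm) above the reactant at its lowest located minimum at ωB97M-V/def2-TZVP//B3LYP-D3(BJ)/def2-SVP in the gas phase. What about the standard state? Harmonic modes now give a 14.4 kcal/mol barrier in free energy (harmonic, 1 M) above the reactant at its lowest located minimum at ωB97M-V/def2-TZVP//B3LYP-D3(BJ)/def2-SVP in the gas phase. With both changes in place you reach a 14.4 kcal/mol barrier in free energy (low modes after Grimme, 1 M) above the reactant at its lowest located minimum at ωB97M-V/def2-TZVP//B3LYP-D3(BJ)/def2-SVP in the gas phase.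

Next, keep the geometries and change the level. The barrier in electronic energy above the reactant at its lowest located minimum in the gas phase, always with the saddle point and the minima on both sides as optimised at B3LYP-D3(BJ)/def2-SVP, comes to 17.7 kcal/mol at B3LYP-D3(BJ)/def2-SVP, 16.7 kcal/mol at B3LYP/6-31G(d), 16.4 kcal/mol at B3LYP-D3(BJ)/def2-TZVP, 17.9 kcal/mol at ωB97X-D/def2-SVP and 14.5 kcal/mol at ωB97M-V/def2-TZVP. Look at one comparison as a shift: set against B3LYP-D3(BJ)/def2-SVP, B3LYP-D3(BJ)/def2-TZVP//B3LYP-D3(BJ)/def2-SVP lowers the barrier, counted from the reactant at its lowest located minimum, by 1.3 kcal/mol, both in electronic energy in the gas phase. Here is a second one: set against B3LYP-D3(BJ)/def2-SVP, ωB97X-D/def2-SVP//B3LYP-D3(BJ)/def2-SVP moves the barrier, counted from the reactant at its lowest located minimum, by 0.2 kcal/mol, which counts as about the same, both in electronic energy in the gas phase.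

What does a continuum around the molecule do to the climb? Going from the gas phase to a conductor-like polarizable continuum model of acetonitrile at B3LYP-D3(BJ)/def2-SVP, in electronic energy, moves the barrier, counted from the reactant at its lowest located minimum, by 0.7 kcal/mol, which counts as about the same, and going from the gas phase to the SMD (solvation model based on density) continuum model of acetonitrile at B3LYP-D3(BJ)/def2-SVP, in electronic energy, moves the barrier, counted from the reactant at its lowest located minimum, by 0.5 kcal/mol, which counts as about the same. Now the other solvent: going from the gas phase to a conductor-like polarizable continuum model of toluene at B3LYP-D3(BJ)/def2-SVP, in electronic energy, moves the barrier, counted from the reactant at its lowest located minimum, by 0.4 kcal/mol, which counts as about the same, and going from the gas phase to the SMD (solvation model based on density) continuum model of toluene at B3LYP-D3(BJ)/def2-SVP, in electronic energy, moves the barrier, counted from the reactant at its lowest located minimum, by 0.3 kcal/mol, which counts as about the same.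

Where does the step lead? The ring product lies at a reaction energy of -38.7 kcal/mol in electronic energy between the minima at the two ends of the path at B3LYP-D3(BJ)/def2-SVP in the gas phase. The step has a reaction energy of -49.8 kcal/mol in electronic energy between the minima at the two ends of the path at ωB97M-V/def2-TZVP//B3LYP-D3(BJ)/def2-SVP in the gas phase.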